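The bonds to make and break are all in this drawing: `COC[NH2+:5][BH3-:1].COC[C:2](C)=[O:3]>>COC[NH:5][BH2:1].COC[C@@H:2](C)[OH:3]`. H5-N5 breaks and H5-O3 forms, which moves a hydrogen from nitrogen to the carbonyl oxygen. B1-H1 breaks and H1-C2 forms, which moves a hydrogen from boron to the carbonyl carbon. The molecule giving up both hydrogens is an amine borane: N5 carries a plus charge as drawn, two hydrogens and a methoxymethyl group, and B1, bonded to N5, carries a minus charge and three hydrogens. The molecule taking them up is a ketone, with C2 doubly bonded to O3 and bearing a methyl group and a methoxymethyl group. In each molecule that group reaches the reacting atom through its methylene carbon. C2-O3 drops to a single bond. One product is an alcohol, with C2 now bearing the former H1 and O3 bearing the former H5, drawn as one of its two mirror forms. The other is a neutral molecule in which N5 has one hydrogen left and B1 has two, with both formal charges gone.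

For this reaction's class there is a card (the numbers of one class's reactions, counted together), made from 41 reactions that we computed ourselves; as drawn, each is a transfer of two hydrogens from an amine borane to a carbonyl group; all of them pair ammonia borane with an aldehyde whose formyl group stands on a saturated carbon, or a ketone, or an amine borane with formaldehyde, an aldehyde whose formyl group stands on a saturated carbon, or a ketone; they have 8 to 11 non-hydrogen atoms in all. Measured from the separated molecules, every barrier here is an electronic energy at ωB97M-V/def2-TZVP//B3LYP-D3(BJ)/def2-SVP in the gas phase. The barriers on the card centre on a median of 3.4 kcal/mol and, for eight of ten, stay between 1.3 kcal/mol and 7.8 kcal/mol. Estimating each member by the median of all the others gives a mean absolute error of 2.3 kcal/mol, and 46% of the members come out within two kcal/mol. For this reaction the estimate, the median of the other members, is 3.4 kcal/mol. 8.3 kcal/mol is the barrier from this reaction's own calculation. Among the card's barriers this one lies over the upper end of the span that holds eight of ten. Estimate and calculation lie 4.9 kcal/mol apart, the estimate too low; on the mean the card errs by 2.3 kcal/mol, so this miss is the larger. At the saddle point, for H5-O3 eight of ten of the card's reactions have 1.31 Å to 1.44 Å, the card estimates 1.39 Å, and the calculation gives 1.32 Å; for H1-C2 eight of ten of the card's reactions have 1.37 Å to 1.42 Å, the card estimates 1.40 Å, and the calculation gives 1.43 Å; for H5-N5 eight of ten of the card's reactions have 1.11 Å to 1.18 Å, the card estimates 1.13 Å, and the calculation gives 1.17 Å; for B1-H1 eight of ten of the card's reactions have 1.35 Å to 1.38 Å, the card estimates 1.36 Å, and the calculation gives 1.35 Å.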